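`[CH:5]#[N+:3][S-:4].COC[C:7](c1ncco1)=[O:6]>>COC[C@:7]1(c2ncco2)[S:4][N:3]=[CH:5][O:6]1`

`FC(F)(F)[C:5]#[N+:3][S-:4].COC[C:7](c1ncco1)=[O:6]>>COC[C@:7]1(c2ncco2)[S:4][N:3]=[C:5](C(F)(F)F)[O:6]1`

The two reactions shown share their class: either one, taken from left to right as drawn, is a 1,3-dipolar cycloaddition of a nitrile sulfide to a carbonyl group.

Both the hydrogen member and the trifluoromethyl member have the same ketone on the left-hand side: its carbonyl carbon C7, double-bonded to O6, carries a methoxymethyl group and an oxazole ring. Beside the ketone stands a three-atom chain, with C5 triple-bonded to N3 and N3 singly bonded to S4; N3 has a formal positive charge and S4 a formal negative charge. The right-hand side of each reaction is one neutral molecule that contains a new five-membered ring. That ring runs from C7 through S4, N3, C5 and O6 back to C7. Two bonds form, the same in both members: C5-O6 and S4-C7. No bond breaks as drawn. C5-N3, a triple bond on the left-hand side, is a double bond on the right-hand side, and O6-C7 drops to a single bond. The formal charges on N3 and S4 are gone from the right-hand side, where C7 is drawn as a stereocentre. The one group that is changed stands on C5: a hydrogen atom in the hydrogen member, a trifluoromethyl group in the trifluoromethyl member. On the left-hand side this group is bonded directly to C5 at the carbon end of the chain; on the right-hand side it is bonded directly to C5 as the ring carbon between O6 and N3.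

The same structures, those optimised in the gas phase, are used in both media; lower means more negative or less positive, and a lower member is named only where the two differ by more than 1.0 kcal/mol; for both members the reaction energy is taken between the separate, relaxed molecules of the two sides, right-hand side less left-hand side; neither the kind of energy nor the level changes: each number is an electronic reaction energy at B3LYP-D3(BJ)/def2-SVP.

The reaction energies in the gas phase are -33.0 kcal/mol (the hydrogen member) and -36.8 kcal/mol (the trifluoromethyl member): a difference of 3.8 kcal/mol, and the trifluoromethyl member lies lower.

In a conductor-like polarizable continuum model of acetonitrile the hydrogen member shows a reaction energy of -28.2 kcal/mol, the trifluoromethyl member one of -34.2 kcal/mol; the two differ by 6.0 kcal/mol, with the trifluoromethyl member the lower.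

On paper, the trifluoromethyl member's reaction forwards and the hydrogen member's backwards add up to an exchange, whose energy is the trifluoromethyl member's reaction energy less the hydrogen member's.

The hydrogen member's reaction energy shifts by +4.8 kcal/mol between the gas phase and the conductor-like model of acetonitrile; the trifluoromethyl member's shifts by +2.6 kcal/mol; the difference between the two changes by 2.2 kcal/mol, from -3.8 kcal/mol to -6.0 kcal/mol.

For this class the count runs over 38 pairs, which draw on 36 reactions: signs aside, the median is 4.8 kcal/mol for a reaction energy's shift and 1.6 kcal/mol for a difference's change, and 2.8 kcal/mol bounds the change in eight pairs out of ten; of 31 pairs with a lower member in the gas phase, that member is still the lower in the conductor-like model of acetonitrile in 29, the other one in 1, and the call is too close in 1; this pair is part of that count.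

In the case of one more pair from this class, take the difference in the conductor-like model of acetonitrile to be its value in the gas phase: within 2.8 kcal/mol of that value eight times out of ten; the lower member stays the lower in 29 of 31 pairs that can be ranked; for a single reaction energy the median shift is 4.8 kcal/mol, two times the difference's 1.6 kcal/mol or more; whether the continuum model is right in itself, these counts do not say.

The rule, applied to this pair, misses by 2.2 kcal/mol, within the 2.8 kcal/mol allowed; the ranking is the same both times: the trifluoromethyl member lies lower in the gas phase and in the conductor-like model of acetonitrile.

How often such an estimate holds was counted on some computed cases of the class; for further cases it may hold less often.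

With the geometries unchanged, a better level, ωB97M-V/def2-TZVP, gives gas-phase reaction energies of -40.3 kcal/mol for the hydrogen member and -46.4 kcal/mol for the trifluoromethyl member.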